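Student: How close can a forecast from the drawn structures come to the computed barrier and the computed transition state of this step?

Tutor: Let us begin with what the forecaster could see, and what it could not. The forecaster saw the structures, the bonds that change, the level and the medium; it saw no number of the calculation. Here is the step as it was drawn: `CCOc1cccc[n:6]1.C[CH:4](C)[Cl:5]>>CCOc1cccc[n+:6]1[CH:4](C)C.[Cl-:5]`. The step drawn here, read from left to right, is a Menshutkin-type alkylation of an azine at nitrogen by an alkyl halide. Partner A is `CCOc1cccc[n:6]1`, which bears N6, and partner B is `C[CH:4](C)[Cl:5]`, which bears C4 and Cl5.

Read the drawing slowly before thinking about energies. The ring of partner A has six atoms. An ethoxy group stands on the ring carbon next to N6. In partner B, C4 carries two methyl groups and Cl5. N6-C4 forms and C4-Cl5 breaks. The product side shows N6 bonded to C4, with a formal positive charge on that nitrogen. Cl5 leaves as a chloride ion.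

From these structures alone the forecaster pictured N6 attacking C4 from the side opposite Cl5. The forecaster reasoned that neutral partners must become an ion pair on this path. It judged N6 a weak nucleophile with the ethoxy oxygen right beside it. It thought that the two methyl groups on C4 would hinder the approach from the back. The forecaster judged chloride an adequate leaving group in this medium. It expected these features to push the barrier up, and it guessed one figure for that barrier. For the geometry, the forecaster expected a weak nucleophile at this secondary carbon to go with a fairly advanced carbon-chlorine cleavage. It expected C4-Cl5 to be stretched and N6-C4 to be still long. It reasoned that the nucleophile must come close before the reaction pays off. It concluded that the transition state should sit on the late side of the path.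

Now for the calculation, one item at a time, and geometry comes ahead of energy. Take the bond that must break. The optimised structures have C4-Cl5 measuring 1.87 Å at the reactant end of the path and C4-Cl5 measuring 2.52 Å at the transition state. The forecast of 2.45 Å for C4-Cl5 came out 0.07 Å too short, which counts as a hit.

Then take the bond that must form. The calculation sets N6-C4 measuring 1.51 Å at the product end of the path beside N6-C4 measuring 2.37 Å at the transition state. The forecast of 2.05 Å for N6-C4 came out 0.32 Å too short.

Lengths are one way of placing a saddle point on its path, and electrons offer another. For this next part of the answer, by bond order is meant the Wiberg bond order in the IAO basis, by charge the IAO charge, at B3LYP-D3(BJ)/ma-def2-SVP (with p functions on hydrogen). With that meaning in hand, the structure has an N6-C4 bond order of 0.22 at the transition state and a C4-Cl5 bond order of 0.34. N6-C4 has made 24% of its change in bond order, and C4-Cl5 has made 63% of its change in bond order. The two forming and breaking bonds have made 43% of their change in bond order on average, with a synchronicity of 0.55 at the transition state. The blind forecast that the transition state would be late does not hold: the saddle point is central. The path runs in one stage. At the transition state, C4-Cl5 is further along than N6-C4.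

Now look at the three reacting atoms one by one, each at both points of the path. The nitrogen carries -0.35 e on N6 at the reactant end of the path and -0.27 e on N6 at the transition state. The carbon carries -0.02 e on C4 at the reactant end of the path and 0.15 e on C4 at the transition state. The chlorine carries -0.22 e on Cl5 at the reactant end of the path and -0.74 e on Cl5 at the transition state.

That leaves the energies, so a word on what they mean comes here. Unless something else is named, an energy here is an electronic energy with zero-point energy at ωB97M-V/def2-TZVP on geometries from B3LYP-D3(BJ)/ma-def2-SVP (with p functions on hydrogen) in a conductor-like polarizable continuum model of acetonitrile, and a barrier is counted from the separated molecules; the geometries were optimised in that medium too. Across the whole step the calculation has a reaction energy of -5.0 kcal/mol in electronic energy with zero-point energy between the separate, relaxed molecules of the two sides at ωB97M-V/def2-TZVP//B3LYP-D3(BJ)/ma-def2-SVP (with p functions on hydrogen) in a conductor-like polarizable continuum model of acetonitrile.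

What does it cost to bend each partner into its shape at the saddle point? The electronic distortion energy of partner B at B3LYP-D3(BJ)/ma-def2-SVP (with p functions on hydrogen) in a conductor-like polarizable continuum model of acetonitrile, 21.8 kcal/mol, is larger than that of partner A, 2.0 kcal/mol. Against that cost stands an electronic interaction energy of -8.7 kcal/mol between the two distorted partners at the transition state at B3LYP-D3(BJ)/ma-def2-SVP (with p functions on hydrogen) in a conductor-like polarizable continuum model of acetonitrile. For the climb itself there is a barrier in electronic energy above the separated molecules at B3LYP-D3(BJ)/ma-def2-SVP (with p functions on hydrogen) in a conductor-like polarizable continuum model of acetonitrile that comes to 15.2 kcal/mol. The last figure of the step is a barrier in electronic energy with zero-point energy above the separated molecules at ωB97M-V/def2-TZVP//B3LYP-D3(BJ)/ma-def2-SVP (with p functions on hydrogen) in a conductor-like polarizable continuum model of acetonitrile that comes to 23.7 kcal/mol. The blind forecast of 31.0 kcal/mol for the barrier in electronic energy with zero-point energy above the separated molecules at ωB97M-V/def2-TZVP//B3LYP-D3(BJ)/ma-def2-SVP (with p functions on hydrogen) in a conductor-like polarizable continuum model of acetonitrile came out 7.3 kcal/mol too high.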